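`C=C[N:4]=[N+:2]=[N-:5].COC(=O)C[C:3]#[C:7]C>>C=C[n:4]1[n:2][n:5][c:3](CC(=O)OC)[c:7]1C`

`CC[N:4]=[N+:2]=[N-:5].COC(=O)C[C:3]#[C:7]C>>CC[n:4]1[n:2][n:5][c:3](CC(=O)OC)[c:7]1C`

The two reactions drawn here belong to one class: read from left to right, each is a 1,3-dipolar cycloaddition of an azide to an alkyne.

The vinyl member and the ethyl member use the same alkyne, a methyl ester whose triple bond C7-C3 carries a methyl group on C7 and, on C3, a methylene group leading to the ester. Each also uses an azide, a chain of three nitrogens: N4 carries the organic group, N2 is the central atom with the formal plus charge, and N5 is the end atom with the formal minus charge. In both members, two bonds form, N4-C7 and N5-C3, and no bond breaks as drawn. N4-N2, N2-N5 and C7-C3 stay in place and are drawn as bonds of the new ring. The one group that differs stands on N4: a vinyl group in the vinyl member, with its carbon-carbon double bond starting at the carbon attached to N4, and a saturated ethyl group in the ethyl member. N4 is one end of a new bond, so the changed group sits directly on a reacting atom. Each product is a triazole, a five-membered ring of N4, N2, N5, C3 and C7: C7 holds the methyl group, C3 holds the methylene group and ester, and N4 holds the vinyl or ethyl group.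

A gap is called only where it is larger than 1.0 kcal/mol; one set of geometries, from B3LYP-D3(BJ)/def2-SVP, serves both kinds of energy, and the harmonic frequencies come from there too; the barriers are given at B3LYP-D3(BJ)/def2-SVP, in the gas phase, all of them; the two barriers have the same kind of zero: the separated molecules; for the free energies every molecule counts as an ideal gas at 1 atm and 298.15 K; at the saddle point the two molecules move as one: of two molecules' translation and rotation only one molecule's is left, and the free energy counts that loss where the electronic energy does not.

In electronic energy, the vinyl member has a barrier of 13.0 kcal/mol and the ethyl member one of 14.4 kcal/mol; between the two lies a gap of 1.4 kcal/mol, the vinyl member being the lower.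

For the vinyl member the barrier in free energy is 26.3 kcal/mol, for the ethyl member it is 27.7 kcal/mol; between the two lies a gap of 1.4 kcal/mol, the vinyl member being the lower.

With the change of the kind of energy the vinyl member's barrier moves by +13.3 kcal/mol and the ethyl member's by +13.3 kcal/mol; the gap, the ethyl member's barrier less the vinyl member's, stays at +1.4 kcal/mol: unchanged to the tenth.

Over 420 counted pairs, made of 327 reactions of this class, barriers move by 12.5 kcal/mol in the median, gaps by 0.5 kcal/mol, each taken without its sign; in eight of ten pairs the gap moves by 1.0 kcal/mol at most; 226 of the pairs have a gap that is called in electronic energy: in free energy the order is kept in 165 of these, turned round in 3 and too close to call in 58; the count takes in this pair too.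

If a further pair of this class is in question, the estimate of the gap in free energy is the gap in electronic energy, to within 1.0 kcal/mol in eight cases of ten; the barriers themselves move at least twice as far: 12.5 kcal/mol in the median against 0.5 kcal/mol; none of these numbers says how accurate the harmonic treatment is.

The gap of this pair moves by 0.0 kcal/mol, which lies within the 1.0 kcal/mol that covers eight cases of ten; the vinyl member has the lower barrier in electronic energy and in free energy alike: the order holds.

How often such an estimate holds was counted on some computed cases of the class; for further cases it may hold less often.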